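What bonds change in `C[Si](C)(C)/[C:1](=[CH:2]/[C:8](C)=[N:6]/C)[CH3:9]>>C[Si](C)(C)[C:1](/[CH:2]=[C:8](/C)[NH:6]C)=[CH2:9]`, and what barrier does the calculation give for this step?

The bond H9-N6 has to be made and the bond H9-C9 has to be broken. As drawn, from left to right, this step is a [1,5] sigmatropic shift of hydrogen from a methyl group, cis to the imine carbon and facing the lone pair of nitrogen, to the nitrogen of a 1-azadiene, giving a dienamine. The reactant is an open chain. N6 carries a methyl group and is doubly bonded to C8. C8 carries a second methyl group and is singly bonded to C2, a carbon with one hydrogen of its own. C2 is doubly bonded to C1, and C1 carries a trimethylsilyl group and the methyl carbon C9, whose three hydrogens include H9. Five atoms make up the chain between the two ends of the shift: C9, C1, C2, C8 and N6. In the product, C9-C1 rises to a double bond, C1-C2 drops to a single bond, C2-C8 rises to a double bond and C8-N6 drops to a single bond. C9 is now a methylene end, and N6 bears the former H9 beside its methyl group.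

Gas phase, electronic energies, barriers from the reactant at its lowest located minimum; the geometries come from B3LYP-D3(BJ)/def2-SVP. 26.9 kcal/mol at M06-2X/def2-TZVP, 27.6 kcal/mol at ωB97M-V/def2-TZVP: this step's barrier moves by +0.7 kcal/mol between the two. In its class the 193 steps computed alike have a median move of +0.5 kcal/mol; between +0.2 kcal/mol and +0.8 kcal/mol fall eight of ten moves: this step lies inside that span. For a next step computed alike expect the barrier at ωB97M-V/def2-TZVP within 0.3 kcal/mol of its barrier at M06-2X/def2-TZVP plus the class's median: of the steps counted, eight of ten or more bear that out. Before anything is added, this step's two barriers stand 0.7 kcal/mol apart; once the median is added the distance is 0.2 kcal/mol (the sum: 27.4 kcal/mol): within the allowance. This step belongs to the 193 steps counted.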